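The ring of atoms in which the bonds change belongs to this reaction: `C/[N+:9]([O-:6])=[CH:4]/C1CC1.C[C:2]#[CH:8]>>C[N:9]1[O:6][C:2](C)=[CH:8][C@H:4]1C1CC1`.

The step drawn here, read from left to right, is a 1,3-dipolar cycloaddition of a nitrone to an alkyne.

Which atoms make up that ring? The nitrone brings three of them, C4, N9 and O6, and the alkyne brings two, C2 and C8. At the saddle point these five reacting atoms form a ring that runs from C4 through N9, O6 and C2 to C8 and back to C4.

What is the nitrone as drawn? C4 carries one hydrogen and a cyclopropyl group, and a double bond joins it to N9. N9 bears a methyl group and a formal positive charge. A single bond links N9 to O6, which bears a formal negative charge and has no other partner. The methyl group on N9 and the cyclopropyl group on C4 are drawn trans across the C4-N9 double bond.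

What is the alkyne? It is propyne. A triple bond joins C2 and C8; C2 carries the methyl group and C8 carries the terminal hydrogen.

Which bonds are new? There are two. C4-C8 forms between the hydrogen-bearing carbon of the nitrone and the hydrogen-bearing carbon of the alkyne. O6-C2 forms between the oxygen of the nitrone and the methyl-bearing carbon of the alkyne.

What happens to the bonds already present? C4-N9 drops to a single bond, and C8-C2 drops to a double bond. N9-O6 is drawn as a single bond on both sides.

What is new in the product? The two new bonds close a ring, and the formal charges are gone. C4 is now a stereocentre bearing its hydrogen, its cyclopropyl group, N9 and C8.

B3LYP-D3(BJ)/def2-SVP for energies, geometries and harmonic frequencies alike, ideal gases at 298.15 K and 1 atm each; in this class two molecules meet at the saddle point, and barriers count from the separated molecules.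

The Gibbs free energy of activation is the electronic barrier plus the changes in zero-point energy and thermal enthalpy, plus the entropy term, which is minus the temperature times the change in entropy.

This reaction's barrier: 9.5 kcal/mol in electronic energy, 22.5 kcal/mol in free energy; the correction is +13.0 kcal/mol.

Two molecules become one unit at the saddle point, so free motion turns into vibration: the entropy term alone comes to +12.5 kcal/mol.

201 reactions of the class are counted: their median correction is +13.1 kcal/mol, and four of five run from +12.0 kcal/mol to +14.2 kcal/mol; here it lies inside that range.

A margin of 1.1 kcal/mol around the electronic barrier plus 13.1 kcal/mol took in at least four in five of these reactions: keep it for a further reaction.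

Here: 9.5 kcal/mol plus 13.1 kcal/mol makes 22.6 kcal/mol, against 22.5 kcal/mol computed: 0.1 kcal/mol apart, inside the margin.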